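Look at what the forecaster had in front of it: the structures, the bonds that change, the level, the medium and the question asked. It had no number from the calculation at all. You get the same view now. This is the step as drawn: `Fc1ccccc1[CH2:7][CH2:1][O:9][CH:5]=[O:4]>>[OH:4][CH:5]=[O:9].Fc1ccccc1[CH:7]=[CH2:1]`.

The step drawn here, read from left to right, is an ester pyrolysis (syn elimination of an acid from a carboxylic or carbonic ester).

What can you read off the left-hand side? C1 is a methylene carbon bonded to O9, and O9 belongs to the formate group, where C5 carries the carbonyl oxygen O4. C7 stands next to C1, holds H7 and is joined to the fluorinated ring. And the right-hand side? The former H7 now sits on O4, C1 and C7 are joined by a double bond, and the formate group has left as formic acid. So H7-O4 forms, while H7-C7 and C1-O9 break. C7-C1 rises to a double bond, O9-C5 rises to a double bond and C5-O4 drops to a single bond. Trace the atoms H7, C7, C1, O9, C5 and O4 and you close a ring of six at the transition state.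

What would somebody make of this with no computer at hand? The forecaster reasoned that C7 would take on some negative character as H7 departed. It reasoned that the fluorinated ring would stabilise that charge and the emerging double bond by conjugation. It judged that the fluorine would help a little further. The forecaster concluded that the barrier should land below that of an unactivated formate ester.

What about the bonds at the saddle point? The forecaster pictured H7 between C7 and O4 with both distances stretched. It expected H7-O4 to be noticeably longer than in the product acid. It expected C1-O9 to be substantially elongated but still present. And the structure as a whole? The forecaster judged the hydrogen transfer to be partway done and the carbon-oxygen cleavage to be advanced but incomplete. It concluded that the transition state should be central between reactant and product.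

Now you leave the drawing behind and turn to the calculation. Before any energy, settle the terms: energies are given in electronic energy at ωB97M-V/def2-TZVP//B3LYP-D3(BJ)/def2-SVP in the gas phase, unless something else is named, and a barrier is counted from the minimum at the reactant end of the path.

How high is the climb, then? On the geometries optimised at B3LYP-D3(BJ)/def2-SVP, the saddle point's and those of the minima on both sides, the barrier in electronic energy above the minimum at the reactant end of the path in the gas phase comes to 45.2 kcal/mol at B3LYP-D3(BJ)/def2-SVP, 47.9 kcal/mol at B3LYP-D3(BJ)/6-31G(d), 44.8 kcal/mol at B3LYP-D3(BJ)/def2-TZVP, 49.7 kcal/mol at ωB97X-D/def2-TZVP and 49.8 kcal/mol at ωB97M-V/def2-TZVP. The blind forecast of 44.0 kcal/mol for the barrier in electronic energy above the minimum at the reactant end of the path at ωB97M-V/def2-TZVP//B3LYP-D3(BJ)/def2-SVP in the gas phase came out 5.8 kcal/mol too low.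

Where do the products lie against the ester? The calculation arrives at a reaction energy in electronic energy between the minima at the two ends of the path at ωB97M-V/def2-TZVP//B3LYP-D3(BJ)/def2-SVP in the gas phase that comes to 9.7 kcal/mol.

Next, look at the distances, one bond at a time. For the forming bond, the optimised structures have H7-O4 measuring 0.98 Å at the product end of the path and H7-O4 measuring 1.27 Å at the transition state. The forecast of 1.30 Å for H7-O4 came out 0.03 Å too long, which counts as a hit.

On the other side of the travelling hydrogen stand H7-C7 measuring 1.10 Å at the reactant end of the path and H7-C7 measuring 1.36 Å at the transition state. The breaking carbon-oxygen bond shows C1-O9 measuring 1.44 Å at the reactant end of the path and C1-O9 measuring 1.93 Å at the transition state. On this distance, the forecast of 2.00 Å for C1-O9 came out 0.07 Å too long, which counts as a hit.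

One angle belongs here too. Around C7-C1, the reacting atoms give an angle H7-C7-C1-O9 of -20° at the transition state.

Next come the bond orders. For the terms, the bond orders are of Wiberg's kind, in the IAO basis and the charges are IAO charges, at B3LYP-D3(BJ)/def2-SVP.

What do the three bonds drawn as forming or breaking carry? The calculation has a bond order of 0.40 for H7-O4 at the transition state, a bond order of 0.41 for H7-C7 and a bond order of 0.42 for C1-O9. Around the rest of the ring you find a bond order of 1.32 for C7-C1, a bond order of 1.48 for O9-C5 and a bond order of 1.45 for C5-O4.

How far have the three bonds come on the way to the products? H7-O4 has made 50% of its change in bond order, and H7-C7 has made 57% of its change in bond order. For the carbon-oxygen bond, C1-O9 has made 54% of its change in bond order. Put the three side by side: the three forming and breaking bonds have made 54% of their change in bond order on average. And the shape of the route? The path runs in one stage.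

So where does the saddle point sit between the two ends? The blind forecast that the transition state would be central holds: the saddle point is central.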